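The step `COC(=O)[C:3]1=[C:4](c2ccco2)[CH2:1][C:2](=[O:9])[CH2:6]1>>COC(=O)[C:3]([C:4](c1ccco1)=[CH2:1])=[CH2:6].[C-:2]#[O+:9]` asks for two bonds to be broken, C1-C2 and C6-C2, and as drawn no bond is made between atoms that were apart. The remaining changes are changes of order in bonds that stay. C1-C4 rises to a double bond. C3-C6 rises to a double bond. C4-C3 drops to a single bond. C2-O9 is a double bond in the ketone and is drawn as a triple bond in the carbon monoxide. As drawn, from left to right, this step is a cheletropic loss of carbon monoxide from a cyclic ketone to a diene.

The reactant `COC(=O)[C:3]1=[C:4](c2ccco2)[CH2:1][C:2](=[O:9])[CH2:6]1` is a five-membered ring. Going round it from the carbonyl carbon C2, one meets C1, C4, C3 and C6, and then C2 again. C1 and C6 are methylene groups, and C3 and C4 share the double bond of the ring. C4 bears a furan ring, joined through the ring carbon next to the furan oxygen, and C3 bears the methyl ester group. C1 thus sits beside the furan-bearing carbon and C6 beside the ester-bearing carbon, so the two bonds to C2 differ in their surroundings. The products are the diene `[CH2:6]=[C:3]([C:4](=[CH2:1])c1ccco1)C(=O)OC` and carbon monoxide `[C-:2]#[O+:9]`. The diene keeps C1, C4, C3 and C6 as one chain, with C1 and C6 as its methylene ends, and the carbon monoxide takes away C2 and O9.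

Three questions stand open. Where along the path does the transition state lie? How high is it? And do C1-C2 and C6-C2 change together, or does one of them go ahead, leaving C2 tied to a single ring carbon for a stretch of the path?

Conventions come in here. The level is B3LYP-D3(BJ)/def2-SVP in the gas phase and the energies are given in electronic energy, unless something else is named; a barrier is counted from the minimum at the reactant end of the path. Bond orders are Wiberg bond orders in the IAO basis.

The bonds to watch are the two that tie C2 into the ring. On the climb, 25% into the stretch of the path in which the bonds change, the electronic energy at B3LYP-D3(BJ)/def2-SVP in the gas phase stands at 37.1 kcal/mol above the minimum at the reactant end of the path; C1-C2 is 1.83 Å long (bond order 0.75), C6-C2 is 1.80 Å long (0.78).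

Next come the saddle point itself and its place on the path. The transition state comes at 53% of the stretch of the path in which the bonds change, and judged by how far the bond changes have come, the transition state is central. The calculation gives a barrier of 54.6 kcal/mol in electronic energy above the minimum at the reactant end of the path at B3LYP-D3(BJ)/def2-SVP in the gas phase, alongside a barrier of 55.3 kcal/mol in electronic energy above the minimum at the reactant end of the path at ωB97M-V/def2-TZVP//B3LYP-D3(BJ)/def2-SVP in the gas phase.

Now the two bonds to C2 side by side. Along the path C1-C2 and C6-C2 change together. At the transition state, C1-C2 and C6-C2 are about equally far along. Bond by bond, C1-C2 reaches half of its change at 46% of the stretch of the path in which the bonds change, and C6-C2 reaches half of its change at 47% of that stretch. For the profile as a whole, the path has a single stage.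

Then the view moves past the saddle point, to what remains of the two bonds to C2. Further on, 98% into the stretch of the path in which the bonds change, the electronic energy at B3LYP-D3(BJ)/def2-SVP in the gas phase stands at 40.1 kcal/mol above the minimum at the reactant end of the path; C1-C2 is 2.68 Å long (bond order 0.06), C6-C2 is 2.70 Å long (0.05). At 98% of that stretch the path is not yet at its end: the energy there lies 10.7 kcal/mol above the minimum at the product end of the path. The step carries a 29.4 kcal/mol reaction energy in electronic energy between the minima at the two ends of the path at B3LYP-D3(BJ)/def2-SVP in the gas phase. B3LYP-D3(BJ)/def2-SVP puts this step's reaction energy too high: on the same geometries ωB97M-V/def2-TZVP gives +23.7 kcal/mol.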